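`O=c1o[cH:5][cH:1][cH:9][c:4]1C(F)(F)F.c1ccc([C:7]#[CH:6])nc1`

Swap the tert-butyl group on alkyne carbon C7 for a 2-pyridyl ring: what happens to the barrier for adding that alkyne across the pyrone?

As a synthetic chemist I start with the drawing. The 2-pyridyl reaction is `O=c1o[cH:5][cH:1][cH:9][c:4]1C(F)(F)F.c1ccc([C:7]#[CH:6])nc1>>O=C1O[C@@H:5]2[CH:1]=[CH:9][C@@:4]1(C(F)(F)F)[C:7](c1ccccn1)=[CH:6]2`. The tert-butyl member keeps the same pyrone, `O=c1o[cH:5][cH:1][cH:9][c:4]1C(F)(F)F`, and uses the alkyne `[CH:6]#[C:7]C(C)(C)C` in place of `[CH:6]#[C:7]c1ccccn1`. Two bonds form, C4-C7 and C5-C6. C4 carries the trifluoromethyl group, and C5 is the ring carbon attached to the ring oxygen. In the product, C9-C1 rises to a double bond, C4-C9 and C1-C5 drop to single bonds, and the triple bond C7-C6 ends up as a double bond. The product as drawn holds a new six-membered carbon ring, bridged by the ester group.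

The one change sits directly on C7, an atom that gains a bond in this reaction. The tert-butyl group joins C7 through a carbon carrying three methyl groups. The 2-pyridyl group joins it through a ring carbon next to the ring nitrogen. Two things are open. How much does the barrier respond? And does the change show up only in the bond at C7, or also at the other end of the alkyne?

Energies come first, and what follows is electronic energy at ωB97M-V/def2-TZVP on geometries from B3LYP-D3(BJ)/def2-SVP in the gas phase wherever nothing else is named, with each barrier counted from the separated molecules. In the calculation, from the tert-butyl member to the 2-pyridyl member the barrier in electronic energy above the separated molecules at ωB97M-V/def2-TZVP//B3LYP-D3(BJ)/def2-SVP in the gas phase goes down by 3.3 kcal/mol, from 26.0 kcal/mol to 22.7 kcal/mol.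

Now the transition state of each member. The next bond to ask about is C4-C7, the one that C7 itself makes. Here C4-C7 at the transition state of the tert-butyl member, 2.86 Å, is shorter than that bond at the transition state of the 2-pyridyl member, 2.90 Å. Then comes the bond at the hydrogen-bearing alkyne carbon, where C5-C6 at the transition state of the tert-butyl member, 1.90 Å, is longer than that bond at the transition state of the 2-pyridyl member, 1.86 Å.

Lengths tell only part of it, so I also look at bond orders, and the bond orders are of Wiberg's kind, in the IAO basis, at B3LYP-D3(BJ)/def2-SVP. Which new bond has come further in each member? At the transition state of the 2-pyridyl member, C5-C6 is further along than C4-C7, and at the transition state of the tert-butyl member, C5-C6 is further along than C4-C7.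

How far have the two bonds come overall? The mean share of their change in bond order that the two forming bonds have made at the transition state of the tert-butyl member, 35%, and that at the transition state of the 2-pyridyl member, 35%, are about the same. The transition state is early in both members.

How evenly do they change? The synchronicity at the transition state of the 2-pyridyl member, 0.43, is smaller than that at the transition state of the tert-butyl member, 0.56.

As for where the reaction ends, the reaction energy in electronic energy between the separate, relaxed molecules of the two sides at ωB97M-V/def2-TZVP//B3LYP-D3(BJ)/def2-SVP in the gas phase for the 2-pyridyl member, -37.7 kcal/mol, is lower than that for the tert-butyl member, -32.1 kcal/mol.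

The calculation also carries a second pair of barriers, and the barrier in electronic energy above the separated molecules at B3LYP-D3(BJ)/def2-SVP in the gas phase for the tert-butyl member, 18.9 kcal/mol, is higher than that for the 2-pyridyl member, 14.2 kcal/mol.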